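Which bonds have to be made and broken in `COC(=O)C[CH2:3][C:9](=[O:7])[N-:1][N+:4](C)(C)C>>COC(=O)C[CH2:3][N:1]=[C:9]=[O:7].C[N:4](C)C`, and what barrier does this step have?

The step drawn here, read from left to right, is a Curtius-type rearrangement of an N-acyl aminimide, the carbon group passing from the acyl carbon to nitrogen as the tertiary amine leaves. One bond forms and two break: C3-N1 forms, C3-C9 breaks and N1-N4 breaks. In the reactant, C9 is the acyl carbon, with a double bond to O7 and single bonds to C3 and N1. N1 has two neighbours, C9 and N4, and bears the formal negative charge. N4 bears the formal positive charge and carries three methyl groups beside its bond to N1. C3 is a methylene carbon; its other neighbour is a second methylene carbon, which carries the methyl ester group. The two formal charges stand on adjacent nitrogens, and the molecule as a whole is neutral.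

The step gives two molecules. One is trimethylamine, `C[N:4](C)C`, where N4 bears the three methyl groups and no formal charge. The other is the isocyanate `COC(=O)C[CH2:3][N:1]=[C:9]=[O:7]`: C3 is now bonded to N1, C9-N1 rises to a double bond, C9 bears just N1 and O7, each by a double bond, and N1 bears no formal charge.

The two barriers are taken from the reactant at its lowest located minimum; one level serves throughout, B3LYP-D3(BJ)/def2-SVP, for geometries and harmonic frequencies too; free energies are for an ideal gas at 1 atm, 298.15 K; in this class one molecule passes through the saddle point. A Gibbs free energy of activation adds to the electronic barrier the changes in zero-point energy, thermal enthalpy and, times minus the temperature, entropy. On this step a correction of -5.9 kcal/mol links the electronic barrier, 36.0 kcal/mol, to the barrier in free energy, 30.1 kcal/mol. A median correction of -5.8 kcal/mol comes from 33 counted steps of the class; the range -6.1 kcal/mol to -5.3 kcal/mol covers four of five; the step told here lies inside that range. The electronic barrier of a further step, lowered by 5.8 kcal/mol, estimates the barrier in free energy; the margin, 0.5 kcal/mol, was enough for at least four in five counted steps. The rule's answer for this step is 30.2 kcal/mol, the calculated barrier 30.1 kcal/mol; they part by 0.1 kcal/mol: inside the margin.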